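Look at the reactant `[CH3:5][n:1]1[cH:6][n:3][n:9][cH:7]1` and see what sits where. It is a five-membered ring holding three nitrogens and two carbons. The methyl carbon C5 hangs on the ring nitrogen N1. On either side of N1 stand the two ring carbons, C6 and C7, each carrying a hydrogen. Beyond them come N3 and N9, which are bonded to each other and close the ring.

Now look at the product `[CH3:5][C@@H:7]1[N:1]=[CH:6][N:3]=[N:9]1`. Where is the methyl group? It stands on C7, the neighbour of the atom it left. So C5-N1 breaks and C5-C7 forms: the methyl group shifts from one ring atom to the adjacent one, and C7 ends up with four single bonds, to N9, to N1, to C5 and to its hydrogen. You can follow the whole change in `[n:3]1[n:9][cH:7][n:1]([CH3:5])[cH:6]1>>[N:3]1=[N:9][C@H:7]([CH3:5])[N:1]=[CH:6]1`.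

What do you want to know about such a step? How high does the saddle point lie above the reactant, where does the product lie, and what does each level say about the same geometries? You need a convention for the energies before anything else: barriers are counted from the minimum at the reactant end of the path; unless something else is named they are given in electronic energy, in the gas phase, at B3LYP-D3(BJ)/def2-SVP.

Take the height to begin with. For the methyl shift the calculation finds a barrier in electronic energy above the minimum at the reactant end of the path at B3LYP-D3(BJ)/def2-SVP in the gas phase that comes to 68.4 kcal/mol. And the far end of the path? There you have a reaction energy of 19.7 kcal/mol in electronic energy between the minima at the two ends of the path at B3LYP-D3(BJ)/def2-SVP in the gas phase.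

Now turn to another level. You get a barrier in electronic energy above the minimum at the reactant end of the path at M06-2X/def2-TZVP//B3LYP-D3(BJ)/def2-SVP in the gas phase that comes to 65.4 kcal/mol. As for the shift, in electronic energy in the gas phase, the change from B3LYP-D3(BJ)/def2-SVP to M06-2X/def2-TZVP//B3LYP-D3(BJ)/def2-SVP lowers the barrier, counted from the minimum at the reactant end of the path, by 3.0 kcal/mol. The product side comes with a reaction energy of 18.7 kcal/mol in electronic energy between the minima at the two ends of the path at M06-2X/def2-TZVP//B3LYP-D3(BJ)/def2-SVP in the gas phase.

One level remains. What does it give for the methyl shift? The answer is a barrier in electronic energy above the minimum at the reactant end of the path at ωB97M-V/def2-TZVP//B3LYP-D3(BJ)/def2-SVP in the gas phase that comes to 64.7 kcal/mol, and the two ends of the path are separated by a reaction energy of 16.1 kcal/mol in electronic energy between the minima at the two ends of the path at ωB97M-V/def2-TZVP//B3LYP-D3(BJ)/def2-SVP in the gas phase. Against the geometry's own level, in electronic energy in the gas phase, the change from B3LYP-D3(BJ)/def2-SVP to ωB97M-V/def2-TZVP//B3LYP-D3(BJ)/def2-SVP lowers the barrier, counted from the minimum at the reactant end of the path, by 3.7 kcal/mol.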